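`CC(=O)/[CH:8]=[CH:6]/[CH2:9][S@@:1](C)=[O:3]`

What becomes of this allylic sulfoxide, bond by bond, and what barrier stands in its way?

The ring in which the bonds change has five atoms at the saddle point, S1, O3, C8, C6 and C9, and they belong to this reaction: `CC(=O)/[CH:8]=[CH:6]/[CH2:9][S@@:1](C)=[O:3]>>CC(=O)[C@@H:8]([CH:6]=[CH2:9])[O:3][S:1]C`. As drawn, from left to right, this step is a [2,3]-sigmatropic rearrangement of an allylic sulfoxide or selenoxide (the Mislow-Evans type).

Take the reactant slowly, one atom at a time. It is an open chain with no ring of its own. At one end stands an acetyl group, a ketone carbonyl with a methyl group on it, and that group is attached to C8. C8 carries one hydrogen and is doubly bonded to C6, which also carries one hydrogen. The double bond is drawn trans, with the acetyl group on C8 and the methylene carbon C9 on C6. C9 carries two hydrogens and is joined to S1. S1 is the sulfoxide sulfur: besides C9 it bears a methyl group and O3, drawn doubly bonded, and the stereo mark on S1 gives it a defined configuration.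

Now the changes, each between labelled atoms. The C8-O3 bond forms, between the sulfoxide oxygen and the carbon that carries the acetyl group. The C9-S1 bond breaks. The C6-C9 bond rises to a double bond. The C8-C6 bond drops to a single bond. The S1-O3 bond drops to a single bond as well. The acetyl group and the methyl group on S1 stand outside the list of bonds that change.

In the product, `[CH2:9]=[CH:6][C@@H:8]([O:3][S:1]C)C(C)=O`, C8 is a stereocentre bearing its hydrogen, the acetyl group, O3 and a vinyl group made of C6 and the terminal methylene C9. O3 links C8 to S1, and S1, with its methyl group, now carries two bonds.

B3LYP-D3(BJ)/def2-SVP, gas phase, for energies, geometries and harmonic frequencies alike; in this class one molecule passes through the saddle point, and both barriers count from the reactant at its lowest located minimum. Zero-point energy is what a molecule's vibrations keep at absolute zero; a barrier takes in its change from starting point to saddle point. The barrier goes from 11.8 kcal/mol in electronic energy to 10.8 kcal/mol with zero-point energy: by -1.0 kcal/mol. Over 114 counted reactions of the class: a median of -0.7 kcal/mol, -1.0 kcal/mol to -0.5 kcal/mol for four in five. For a further reaction of the class: its electronic barrier less 0.7 kcal/mol, margin 0.3 kcal/mol: enough in at least four of five counted reactions. Here: 11.1 kcal/mol with the median correction, 10.8 kcal/mol by the calculation: 0.3 kcal/mol apart, inside the margin. With the geometries unchanged, a better level, ωB97M-V/def2-TZVP, gives this step an electronic barrier of 25.9 kcal/mol.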